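Which bonds have to be made and broken, atom by atom, in `CC[C:2]#[N+:7][C-:6](C)C.CN(C)[C:1]#[N:9]>>CC[C:2]1=[N:7][C:6](C)(C)[N:9]=[C:1]1N(C)C`? Two are made: C2-C1 and C6-N9. The drawing marks none as broken. C2 carries the ethyl group and bonds to C1, the carbon of the cyano group; C6 carries two methyl groups and bonds to N9, the nitrogen of that same cyano group. C1 and N9 are triple-bonded in the reactant and double-bonded in the product, as are C2 and N7. The product holds a five-membered ring.

The step drawn here, read from left to right, is a 1,3-dipolar cycloaddition of a nitrile ylide to a cyano group.

What has to be known next is how high the saddle point between these two ends stands, and what exactly that height counts. Which kind of energy is meant? Counted from where, at which level, in which medium? Unless the sentence names something else, read every energy as electronic energy at ωB97M-V/def2-TZVP on geometries from B3LYP-D3(BJ)/def2-SVP in the gas phase and every barrier as measured from the separated molecules. Counted this way, the step has a barrier that comes to 3.8 kcal/mol in electronic energy above the separated molecules at ωB97M-V/def2-TZVP//B3LYP-D3(BJ)/def2-SVP in the gas phase.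

Is bare electronic energy all that a sceptic needs to ask about? Vibrations come in next, and the step then has a barrier that comes to 5.1 kcal/mol in electronic energy with zero-point energy above the separated molecules at ωB97M-V/def2-TZVP//B3LYP-D3(BJ)/def2-SVP in the gas phase. Thermal corrections bring a barrier that comes to 4.4 kcal/mol in enthalpy above the separated molecules at ωB97M-V/def2-TZVP//B3LYP-D3(BJ)/def2-SVP in the gas phase. The free energy of activation is the Gibbs energy difference between the transition state and the separated reactants at a given temperature and standard state, the quantity that enters the rate. For this step the calculation arrives at a barrier that comes to 18.1 kcal/mol in free energy (harmonic, 1 atm) above the separated molecules at ωB97M-V/def2-TZVP//B3LYP-D3(BJ)/def2-SVP in the gas phase. How large is the move from one kind of energy to the other on the functional of the geometries? At B3LYP-D3(BJ)/def2-SVP in the gas phase, free energy (harmonic, 1 atm) in place of electronic energy raises the barrier, counted from the separated molecules, by 14.3 kcal/mol.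

Two choices inside the free energy remain open: the low modes and the standard state. One treatment of the low modes gives a barrier that comes to 18.9 kcal/mol in free energy (low modes after Grimme, 1 atm) above the separated molecules at ωB97M-V/def2-TZVP//B3LYP-D3(BJ)/def2-SVP in the gas phase. The other standard state gives a barrier that comes to 16.2 kcal/mol in free energy (harmonic, 1 M) above the separated molecules at ωB97M-V/def2-TZVP//B3LYP-D3(BJ)/def2-SVP in the gas phase, and the two choices at once give a barrier that comes to 17.0 kcal/mol in free energy (low modes after Grimme, 1 M) above the separated molecules at ωB97M-V/def2-TZVP//B3LYP-D3(BJ)/def2-SVP in the gas phase.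

Is the electronic figure tied to one functional? One set of structures, the saddle point and the minima on both sides as optimised at B3LYP-D3(BJ)/def2-SVP, gives a barrier in electronic energy above the separated molecules in the gas phase of 3.2 kcal/mol at B3LYP-D3(BJ)/def2-SVP, 4.2 kcal/mol at M06-2X/6-311+G(d,p), 5.6 kcal/mol at ωB97X-D/6-311+G(d,p) and 3.8 kcal/mol at ωB97M-V/def2-TZVP. Set against the level of the geometries, the widest case stands out: in electronic energy in the gas phase, the change from B3LYP-D3(BJ)/def2-SVP to ωB97X-D/6-311+G(d,p)//B3LYP-D3(BJ)/def2-SVP raises the barrier, counted from the separated molecules, by 2.4 kcal/mol.

What does a continuum around the molecules do to the count? Going from the gas phase to a conductor-like polarizable continuum model of toluene at B3LYP-D3(BJ)/def2-SVP, in electronic energy, raises the barrier, counted from the separated molecules, by 2.6 kcal/mol; going from the gas phase to the SMD (solvation model based on density) continuum model of toluene at B3LYP-D3(BJ)/def2-SVP, in electronic energy, raises the barrier, counted from the separated molecules, by 5.4 kcal/mol. The other medium brings its own pair of shifts. Going from the gas phase to a conductor-like polarizable continuum model of acetonitrile at B3LYP-D3(BJ)/def2-SVP, in electronic energy, raises the barrier, counted from the separated molecules, by 4.8 kcal/mol; going from the gas phase to the SMD (solvation model based on density) continuum model of acetonitrile at B3LYP-D3(BJ)/def2-SVP, in electronic energy, raises the barrier, counted from the separated molecules, by 7.1 kcal/mol.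

Where does the step lead? The step has a -64.4 kcal/mol reaction energy in electronic energy between the minima at the two ends of the path at ωB97M-V/def2-TZVP//B3LYP-D3(BJ)/def2-SVP in the gas phase. The geometry level finds a -58.6 kcal/mol reaction energy in electronic energy between the minima at the two ends of the path at B3LYP-D3(BJ)/def2-SVP in the gas phase.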